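I start at the reactant end of the path, with every bond still as drawn on the left. The reaction I have to work through is `C/[N+:3]([CH2-:9])=[CH:1]/c1ccc([N+](=O)[O-])cc1.FC(F)(F)[C:7]#[CH:5]>>C[N:3]1[CH2:9][CH:5]=[C:7](C(F)(F)F)[C@@H:1]1c1ccc([N+](=O)[O-])cc1`. The step drawn here, read from left to right, is a 1,3-dipolar cycloaddition of an azomethine ylide to an alkyne.

I read the left side atom by atom. The ylide has a methyl group on N3, and N3 carries the formal positive charge. C9 is a methylene end with the formal negative charge, joined to N3. N3 is also double-bonded to C1. C1 holds one hydrogen and a benzene ring, and that ring has a nitro group at the position opposite C1. The alkyne is small. C7 and C5 share a triple bond, C7 bears the trifluoromethyl group, and C5 bears a hydrogen.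

Now the right side. The product holds a five-membered ring with one nitrogen. Going round it, I meet N3, C9, C5, C7 and C1. The ylide brings C1, N3 and C9 to that ring, and the alkyne brings C7 and C5. The charges on N3 and C9 are gone. C7-C5 is drawn as a double bond on this side, and N3-C1 as a single bond. The trifluoromethyl group stays on C7, the nitrophenyl ring stays on C1, and the methyl group stays on N3. C1 is a stereocentre now. Two bonds form: C1-C7 and C9-C5.

I fix my footing for the numbers. What follows is electronic energy at B3LYP-D3(BJ)/def2-SVP in the gas phase wherever nothing else is named, with each barrier counted from the complex of the two partners. I also fix one word: by bond order is meant the Wiberg bond order in the IAO basis.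

Now I walk along the path, with my eye on C1, C7, C9 and C5. Where does the transition state lie? The transition state lies at 26% of the stretch of the path in which the bonds change. I stop there and read C1-C7 and C9-C5. 26% of the way along the stretch of the path in which the bonds change the electronic energy at B3LYP-D3(BJ)/def2-SVP in the gas phase lies 3.8 kcal/mol above the complex of the two partners; C1-C7 measures 2.54 Å (bond order 0.17), C9-C5 measures 2.44 Å (0.23). How high is that climb? The calculation gives a barrier of 3.8 kcal/mol at B3LYP-D3(BJ)/def2-SVP in the gas phase, in electronic energy, above the complex of the two partners. Beside it stands a barrier of 3.8 kcal/mol at ωB97M-V/def2-TZVP//B3LYP-D3(BJ)/def2-SVP in the gas phase, in electronic energy, above the complex of the two partners. How far have the two forming bonds come at the transition state? The two forming bonds have made 18% of their change in bond order at the transition state, on average: by that measure (under 40% early, over 60% late) it is early; where it lies on the way, in per cent of the stretch, is another measure. The path has a single stage.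

I walk on, watching the same atoms, C1, C7, C9 and C5. 97% of the way along the stretch of the path in which the bonds change the electronic energy at B3LYP-D3(BJ)/def2-SVP in the gas phase lies 54.5 kcal/mol below the complex of the two partners; C1-C7 measures 1.65 Å (bond order 0.90), C9-C5 measures 1.56 Å (0.98). From the point at 97% of that stretch the energy has 23.7 kcal/mol yet to fall to the minimum at the product end of the path. The step as computed has a reaction energy of -78.2 kcal/mol at B3LYP-D3(BJ)/def2-SVP in the gas phase, in electronic energy, between the minima at the two ends of the path.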